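What has to be made and broken to get from the left side to the right side of `COC/[N:6]=[C:5](\C)[CH:7]=[C:8](C)[CH3:3]>>COC[NH:6]/[C:5](C)=[CH:7]\[C:8](C)=[CH2:3]`?

The bond to make is H3-N6 and the bond to break is H3-C3, and both belong to the same hydrogen, H3.

As drawn, from left to right, this step is a [1,5] sigmatropic shift of hydrogen from a methyl group, cis to the imine carbon and facing the lone pair of nitrogen, to the nitrogen of a 1-azadiene, giving a dienamine.

Let us take the two molecules in turn. On the left stands `COC/[N:6]=[C:5](\C)[CH:7]=[C:8](C)[CH3:3]`, an open chain with no ring anywhere. Its five atoms C3, C8, C7, C5 and N6 form one unbroken row, and H3 is attached at the C3 end of that row. C3 is a methyl carbon with three hydrogens, H3 among them. C8 bears a second methyl group, C5 bears a methyl group of its own, and N6 bears a methoxymethyl group and, on this side, no hydrogen.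

On the right stands `[CH2:3]=[C:8](C)/[CH:7]=[C:5](/C)[NH:6]COC`, again an open chain, with H3 attached at the N6 end of the row. Along the row, each drawn bond changes in turn. C5-N6 drops to a single bond, and C7-C5 rises to a double bond. C8-C7 drops to a single bond, and C3-C8 rises to a double bond. C3 is now a methylene end with two hydrogens, and N6 is the nitrogen of a secondary amine.

Everything here is at B3LYP-D3(BJ)/def2-SVP in the gas phase, the geometries and harmonic frequencies too; the class is one in which one molecule becomes another; the two reaction energies told here are taken between the reactant and the product, each at its lowest located minimum, as the product side's energy less the reactant side's; free energies are for ideal gases at 298.15 K, each species at 1 atm; the entropy term of a correction is minus that temperature times the change of entropy, so a loss of entropy gives it a plus sign.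

The electronic reaction energy of this step, -1.1 kcal/mol, becomes 1.3 kcal/mol in free energy: the correction amounts to +2.4 kcal/mol.

+1.3 kcal/mol is the entropy term by itself: with the count of molecules unchanged, translation carries over and rotation nearly so; zero-point energy and thermal enthalpy make up the other +1.1 kcal/mol of the correction.

Over all 17,607 computed steps in which one molecule becomes another, whatever their class, none larger than 26 non-hydrogen atoms, the corrections have their median at +0.1 kcal/mol; -1.6 kcal/mol to +3.1 kcal/mol holds four in five; so the rule by the count of molecules reads, for a step of no known class: its electronic reaction energy unchanged, with 3.0 kcal/mol as the margin.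

For the 193 steps counted in this class alone the correction has a median of +1.1 kcal/mol and spans +0.3 kcal/mol to +1.9 kcal/mol in four cases of five; the step told here stands over that range.

To estimate the reaction energy in free energy of a further step of this class, add 1.1 kcal/mol to its electronic reaction energy and allow a margin of 0.8 kcal/mol, that range's farthest reach from its median, which covers at least four in five of the counted steps; what the margin covers is the correction's spread, not the error of a reaction energy; the class's margin, 0.8 kcal/mol, is more than half of its median correction's 1.1 kcal/mol: the class's rule tells the sign of the correction rather than its size.

Worked on this step, the rule by the count of molecules keeps -1.1 kcal/mol; the calculation has 1.3 kcal/mol; the two lie 2.4 kcal/mol apart, inside the count's margin of 3.0 kcal/mol.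

By the class's rule the estimate is -1.1 kcal/mol plus 1.1 kcal/mol, or 0.0 kcal/mol: a gap of 1.3 kcal/mol to the computed 1.3 kcal/mol, outside that rule's margin of 0.8 kcal/mol; of the two the class's rule lands nearer.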